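A: Start from `FC(F)(F)O[C:4]([O:3][CH2:1][CH:5]=[CH2:8])=[CH2:7]`. C4 carries two oxygens: O3, which leads on to the allyl chain C1, C5, C8, and the oxygen that bears the trifluoromethyl group. C4 is also doubly bonded to the methylene end C7.
B: And the product?
A: `FC(F)(F)O[C:4](=[O:3])[CH2:7][CH2:8][CH:5]=[CH2:1]`. C7-C8 forms and O3-C1 breaks. C4-O3 rises to a double bond, and so does C1-C5. C7-C4 drops to a single bond, and so does C5-C8.
B: Six atoms, then. What shape do they take at the saddle point?
A: The reacting atoms form a ring of six atoms, a chair.
B: How high is the barrier, and which quantity do you mean by that word?
A: A convention comes before any value: energies are given in electronic energy at ωB97M-V/def2-TZVP//B3LYP-D3(BJ)/def2-SVP in the gas phase, unless something else is named, and a barrier is counted from the reactant at its lowest located minimum.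
B: Go on.
A: For this saddle point the calculation finds a barrier of 23.2 kcal/mol in electronic energy above the reactant at its lowest located minimum at ωB97M-V/def2-TZVP//B3LYP-D3(BJ)/def2-SVP in the gas phase.
B: That is bare electronic energy. What comes next?
A: Zero-point energy, the vibrational energy that a molecule keeps even in its lowest vibrational state.
B: Which way does it move the value?
A: Going from electronic energy to electronic energy with zero-point energy at B3LYP-D3(BJ)/def2-SVP in the gas phase lowers the barrier, counted from the reactant at its lowest located minimum, by 1.1 kcal/mol.
B: And the barrier itself with that term included?
A: It comes out as a barrier of 22.0 kcal/mol in electronic energy with zero-point energy above the reactant at its lowest located minimum at ωB97M-V/def2-TZVP//B3LYP-D3(BJ)/def2-SVP in the gas phase.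
B: Enthalpy?
A: The computed value is a barrier of 21.6 kcal/mol in enthalpy above the reactant at its lowest located minimum at ωB97M-V/def2-TZVP//B3LYP-D3(BJ)/def2-SVP in the gas phase.
B: Then free energy, all modes harmonic.
A: Here going from electronic energy to free energy (harmonic, 1 atm) at B3LYP-D3(BJ)/def2-SVP in the gas phase moves the barrier, counted from the reactant at its lowest located minimum, by 0.2 kcal/mol, which counts as about the same.
B: Does the standard state matter for a single molecule that rearranges?
A: At the other standard state the same saddle point has a barrier of 23.3 kcal/mol in free energy (harmonic, 1 M) above the reactant at its lowest located minimum at ωB97M-V/def2-TZVP//B3LYP-D3(BJ)/def2-SVP in the gas phase.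
B: One point on the zero. Is the lowest minimum of the reactant the place where the path itself starts?
A: The path ends at a minimum of its own, and from that one the climb is a barrier of 21.3 kcal/mol in electronic energy above the minimum at the reactant end of the path at ωB97M-V/def2-TZVP//B3LYP-D3(BJ)/def2-SVP in the gas phase.
B: Back to the lowest minimum, then. What does the treatment of the low modes do to the free energy?
A: With that treatment the calculation gives a barrier of 22.8 kcal/mol in free energy (low modes after Grimme, 1 atm) above the reactant at its lowest located minimum at ωB97M-V/def2-TZVP//B3LYP-D3(BJ)/def2-SVP in the gas phase.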